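`[H]/N=[CH:5]/[C:6](O)=[CH:1]/N`

The ring of atoms in which the bonds change is, at the saddle point, a ring of four (C1, H5, C5 and C6), in the step `[H]/N=[CH:5]/[C:6](O)=[CH:1]/N>>N=[C:5]=[C:6](O)[CH2:1]N`. Read from left to right, the structures say what has to happen. On the reactant side, C5 carries H5 and a double bond to nitrogen, C6 carries the hydroxyl group and a double bond to C1, and C1 carries the amino group and one hydrogen. On the product side, the former H5 stands on C1, and C5 has double bonds to nitrogen and to C6. So C1-H5 forms and C5-H5 breaks, C6-C5 rises to a double bond, and C6-C1 drops to a single bond. The hydrogen passes between two carbons that are both joined to C6.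

The saddle point and the minima on both sides of it were optimised at B3LYP-D3(BJ)/def2-SVP in the gas phase. Every other level in this discussion is a single point on those geometries. Three questions are open. How high does the saddle point stand above the reactant minimum? How far does that number differ from level to level on these geometries? And what separates the two minima at each level? Energies are given in electronic energy at B3LYP-D3(BJ)/def2-SVP in the gas phase, unless something else is named, and a barrier is counted from the minimum at the reactant end of the path.

Two further levels enter the discussion. Taking the first of them, in electronic energy in the gas phase, the change from B3LYP-D3(BJ)/def2-SVP to B3LYP/def2-SVP//B3LYP-D3(BJ)/def2-SVP moves the barrier, counted from the minimum at the reactant end of the path, by 0.0 kcal/mol, which counts as about the same. Turning to the second, in electronic energy in the gas phase, the change from B3LYP-D3(BJ)/def2-SVP to ωB97M-V/def2-TZVP//B3LYP-D3(BJ)/def2-SVP raises the barrier, counted from the minimum at the reactant end of the path, by 2.8 kcal/mol.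

For this one saddle point, then, on the geometries optimised at B3LYP-D3(BJ)/def2-SVP, the saddle point's and those of the minima on both sides, the barrier in electronic energy above the minimum at the reactant end of the path in the gas phase comes to 76.6 kcal/mol at B3LYP-D3(BJ)/def2-SVP, 76.5 kcal/mol at B3LYP/def2-SVP and 79.4 kcal/mol at ωB97M-V/def2-TZVP.

Now the two ends of the path. For `[H]/N=C/C(O)=C/N` going to `N=C=C(O)CN`, the calculation arrives at a reaction energy in electronic energy between the minima at the two ends of the path at B3LYP-D3(BJ)/def2-SVP in the gas phase that comes to 28.3 kcal/mol. The first of the single points carries a reaction energy in electronic energy between the minima at the two ends of the path at B3LYP/def2-SVP//B3LYP-D3(BJ)/def2-SVP in the gas phase that comes to 28.1 kcal/mol. The second carries a reaction energy in electronic energy between the minima at the two ends of the path at ωB97M-V/def2-TZVP//B3LYP-D3(BJ)/def2-SVP in the gas phase that comes to 25.9 kcal/mol.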